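Exam question: follow the step `[CH:8]#[N+:3][CH2-:1].C[C:9](CF)=[O:7]>>C[C@:9]1(CF)[CH:8]=[N:3][CH2:1][O:7]1` from its reactant end to its product end, and state how high the barrier is, where the transition state lies and in what order the new bonds form.

The answer starts from the drawing. The nitrile ylide `[CH:8]#[N+:3][CH2-:1]` is a chain of three heavy atoms. C8 sits at one end of the chain and carries a single hydrogen. N3 stands in the middle and bears the formal positive charge. C1 is the methylene end and bears the formal negative charge. The other reactant, `C[C:9](=[O:7])CF`, has its carbonyl group at C9 and O7. C9 carries a methyl group and a fluoromethyl group, and the fluorine sits on the carbon next to C9. The product `C[C@:9]1(CF)[CH:8]=[N:3][CH2:1][O:7]1` holds a five-membered ring. That ring runs from C9 through C8, N3, C1 and O7 back to C9, and the methyl and fluoromethyl groups stay on C9. The formal charges of N3 and C1 are gone from the drawing. Two bonds form, C8-C9 and C1-O7. C9-O7 drops to a single bond, and N3-C8 drops from a triple to a double bond. The two ends of the chain thus close onto the two atoms of the carbonyl group.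

The step drawn here, read from left to right, is a 1,3-dipolar cycloaddition of a nitrile ylide to a carbonyl group.

Unless something else is named, barriers are counted from the complex of the two partners and given in electronic energy, in the gas phase, at B3LYP-D3(BJ)/def2-SVP. The charges are IAO charges and the bond orders are of Wiberg's kind, in the IAO basis.

Along the path, the pairs to watch are C8 with C9 and C1 with O7. In the calculation, 2% into the stretch of the path in which the bonds change, the electronic energy at B3LYP-D3(BJ)/def2-SVP in the gas phase stands at 2.4 kcal/mol above the complex of the two partners; C8-C9 is 2.63 Å long (bond order 0.08), C1-O7 is 2.83 Å long (0.03).

How high is the barrier? The computed climb comes out as a barrier that comes to 6.6 kcal/mol in electronic energy above the complex of the two partners at B3LYP-D3(BJ)/def2-SVP in the gas phase. Beside it stands a barrier that comes to 7.0 kcal/mol in electronic energy above the complex of the two partners at ωB97M-V/def2-TZVP//B3LYP-D3(BJ)/def2-SVP in the gas phase.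

Where does the transition state lie? The transition state comes at 40% of the stretch of the path in which the bonds change. Is that transition state early or late? Early or late is judged here by the bond orders: on average the two forming bonds have come 28% of their way at the transition state (early under 40%, late over 60%), which makes it early; the place on the way, in per cent of the stretch, is a second measure. Which of the two new bonds has come further at the transition state? At the transition state, C1-O7 is less advanced than C8-C9.

Do C8-C9 and C1-O7 change together or one after the other? Along the path C1-O7 lags behind C8-C9. C8-C9 is half changed at 47% of the stretch of the path in which the bonds change, and C1-O7 is half changed at 66% of that stretch. The path runs in one stage.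

The pairs to watch are again C8 with C9 and C1 with O7. Next, 75% into the stretch of the path in which the bonds change, the electronic energy at B3LYP-D3(BJ)/def2-SVP in the gas phase stands at 13.3 kcal/mol below the complex of the two partners; C8-C9 is 1.60 Å long (bond order 0.88), C1-O7 is 2.04 Å long (0.59). The point at 75% of that stretch is not the path's end: its energy stands 33.6 kcal/mol above the minimum at the product end of the path. The calculation arrives at a reaction energy of -46.9 kcal/mol in electronic energy between the minima at the two ends of the path at B3LYP-D3(BJ)/def2-SVP in the gas phase.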